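Read the groups off the drawing of `C=[C:2](C)[CH:8](O)[CH:4](C)[NH2:5]>>C/[CH:4]=[CH:8]/O.C=[C:2](C)[NH2:5]`: C8 carries a hydroxyl group and one hydrogen, C4 next to it carries a methyl group, one hydrogen and the amino nitrogen N5, and C2 on the other side of C8 carries a methyl group and a methylene end joined by a double bond. In this step, as in every member of its class, a carbon-nitrogen bond forms, a carbon-carbon bond breaks, a carbon-nitrogen bond breaks and a carbon-carbon single bond becomes a double bond; the members are steps that start from one molecule, all from two public data sets and recomputed here. The sorting looks at the changing bonds and at which of them share an atom, at nothing beyond in the molecule; the members hold up to 10 non-hydrogen atoms. The reactant is an open chain, an amino alcohol with an alkene at one end: C2, C8 and C4 stand in a row, and the hydroxyl group and the amino group sit on neighbouring carbons. N5 carries two hydrogens, and between C2 and N5 the chain runs through C8 and C4. In the step, C2-N5 forms, C8-C2 breaks, C4-N5 breaks, and C8-C4 rises to a double bond. At the saddle point the reacting atoms C2, C8, C4 and N5 form a ring of four atoms. The step yields two molecules. One is an enol, new in its C4-C8 double bond, with the hydroxyl group on C8 and the methyl group on C4 standing trans as drawn. The other is an enamine, with N5 now on C2, the carbon of the methylene double bond. The two barriers told here count from the minimum at the reactant end of the path; in this class one molecule passes through the saddle point; all at B3LYP-D3(BJ)/def2-SVP in the gas phase, the geometries and harmonic frequencies too. A barrier with zero-point energy is the electronic barrier plus the change in the energy that vibrations retain at absolute zero. For this step the calculation gives 71.3 kcal/mol in electronic energy and 67.9 kcal/mol with zero-point energy: its correction is -3.4 kcal/mol. 387 steps counted for the class: a median correction of -2.6 kcal/mol, four in five between -3.4 kcal/mol and -1.6 kcal/mol; this step's correction lies at the lower end of that range. With 2.6 kcal/mol taken off, the electronic barrier met the barrier with zero-point energy within 1.0 kcal/mol in at least four of five counted steps; the same serves for a further step of the class. Applied here the rule yields 68.7 kcal/mol, the calculation 67.9 kcal/mol; that leaves 0.8 kcal/mol, which is inside the margin.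

How often such an estimate holds was counted on some computed cases of the class; for further cases it may hold less often.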